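Exam question: for the step `O[C:7](=[C:3]=[NH:9])[NH2:5]>>[H]/[N:5]=[C:7](\O)[C:3]#[N:9].[H][H]`, which bonds change, how high is the barrier, and where on the path does the transition state lie?

Answer. C7 carries a hydroxyl group and the amino group of N5, and a double bond joins it to C3. C3 bears no hydrogen and is bonded only to C7 and N9, with a second double bond running to N9. N9 carries H9, while N5 carries H5 and one further hydrogen. The two reacting hydrogens therefore sit on the two nitrogen atoms at the ends of the chain N5, C7, C3, N9.

The drawn products are `[H]/[N:5]=[C:7](\O)[C:3]#[N:9]` and `[H][H]`. Two bonds break, N5-H5 and N9-H9, and one forms, H9-H5. C7-N5 rises to a double bond, C7-C3 drops to a single bond, and C3-N9 rises to a triple bond, which gives the cyano group. The hydroxyl group and the second hydrogen on N5 stay where they are. At the transition state the reacting atoms form a ring of six atoms: N5, H5, H9, N9, C3 and C7.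

The forecaster reasoned that no intermediate would be possible. It argued that the new pi bonds would form as soon as the two nitrogen-hydrogen bonds loosened, and it concluded that the path would run in one stage. The forecaster thought that two strong bonds to hydrogen would have to be given up before the bond between the hydrogens had substantially formed. It also expected repulsion between the two hydrogens as they approached each other. The forecaster assumed that the gain from the cyano group and the conjugated imine would arrive only late. It expected the hydroxyl and amino groups to lower the cost somewhat. The forecaster judged H5 to be the more protic hydrogen, and it expected N5-H5 to lengthen first. It inferred that H9-H5 would form last, since that bond would need both hydrogens close. The forecaster concluded that the transition state would be late because the hydrogen molecule would be built only at the very end.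

Now the calculation. Barriers are counted from the minimum at the reactant end of the path; unless something else is named they are given in electronic energy, in the gas phase, at B3LYP-D3(BJ)/def2-SVP. Throughout, the bond orders are of Wiberg's kind, in the IAO basis and the charges are IAO charges. The bonds to watch are H9-H5, N5-H5 and N9-H9. 5% into the stretch of the path in which the bonds change, the electronic energy at B3LYP-D3(BJ)/def2-SVP in the gas phase stands at 38.2 kcal/mol above the minimum at the reactant end of the path; H9-H5 is 1.57 Å long (bond order 0.04), N5-H5 is 1.04 Å long (0.82), N9-H9 is 1.07 Å long (0.86).

Where does the transition state lie? The transition state lies at 32% of the stretch of the path in which the bonds change. How do these bonds stand at that point? 32% into the stretch of the path in which the bonds change, the electronic energy at B3LYP-D3(BJ)/def2-SVP in the gas phase stands at 52.3 kcal/mol above the minimum at the reactant end of the path; H9-H5 is 1.08 Å long (bond order 0.35), N5-H5 is 1.30 Å long (0.47), N9-H9 is 1.36 Å long (0.49). As for the place of the transition state on the path, the blind forecast that the transition state would be late does not hold: judged by how far the bond changes have come, the transition state is central.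

How high is the step? For this step the calculation finds a barrier in electronic energy above the minimum at the reactant end of the path at B3LYP-D3(BJ)/def2-SVP in the gas phase that comes to 52.3 kcal/mol. Beside it stands a barrier in electronic energy above the minimum at the reactant end of the path at ωB97M-V/def2-TZVP//B3LYP-D3(BJ)/def2-SVP in the gas phase that comes to 58.3 kcal/mol. On the height of the barrier, the blind forecast of 70.0 kcal/mol for the barrier in electronic energy above the minimum at the reactant end of the path at B3LYP-D3(BJ)/def2-SVP in the gas phase lies 17.7 kcal/mol over the calculated value.

Do the bonds change together or one after the other? N5-H5 is half changed at 32% of the stretch of the path in which the bonds change, N9-H9 is half changed at 34% of that stretch, and H9-H5 is half changed at 39% of that stretch. The blind forecast that the path would run in one stage holds: along the path the bonds change in one stage. Concerning the sequence, the forecast that N5-H5 would change before H9-H5 along the path has the numbers leaning in its favour: they put N5-H5 ahead, though not by enough on every measure for a firm call.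

The remaining question is how these bonds stand at the close of the stretch. 96% into the stretch of the path in which the bonds change, the electronic energy at B3LYP-D3(BJ)/def2-SVP in the gas phase stands at 23.3 kcal/mol above the minimum at the reactant end of the path; H9-H5 is 0.78 Å long (bond order 0.91), N5-H5 is 1.92 Å long (0.06), N9-H9 is 2.02 Å long (0.04). The point at 96% of that stretch is not the path's end: its energy stands 23.6 kcal/mol above the minimum at the product end of the path. The step has a -0.3 kcal/mol reaction energy in electronic energy between the minima at the two ends of the path at B3LYP-D3(BJ)/def2-SVP in the gas phase.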